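What could the forecaster see, and what not? It had the two drawn structures, the list of bonds that change, and the level and medium that would apply. It saw no energy, no length and no charge. The reactant is `CO[c:8]1[cH:3][nH:5][cH:2][n:1]1`, a ring of five atoms with a methoxy group on C8 and a hydrogen on N5. The product is `[H]/N=C/[C-]([N+]#C)OC`, an open chain. With labels the step reads `CO[c:8]1[n:1][cH:2][nH:5][cH:3]1>>[H]/[N:5]=[CH:3]/[C-:8](OC)[N+:1]#[CH:2]`. As drawn, N5-C2 breaks, and no new bond takes its place.

What did the forecaster make of that? The forecaster reasoned that the ring's special stabilization would be given up on opening. It argued that a strong nitrogen-carbon bond would be cut with nothing to pay for it. It expected the separated charges of the product to cost energy with no solvent around. The methoxy group on C8 was thought to give only slight relief, and the hydrogen on N5 was expected to help a little. From all this the forecaster concluded that the climb should be a costly one. It held that the product would lie high above the reactant, and that the saddle point should therefore look like the product. The N5-C2 gap was expected to be stretched beyond an ordinary single bond at that point.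

What has to be known to test this? The geometry comes to begin with. The calculation gives an N5-C2 distance of 1.36 Å at the reactant end of the path and then an N5-C2 distance of 2.61 Å at the transition state. How much bonding remains across that gap? A convention is needed here: charges are IAO charges and bond orders are Wiberg bond orders in the IAO basis, at B3LYP-D3(BJ)/def2-SVP. The calculation finds an N5-C2 bond order of 0.20 at the transition state, and N5-C2 stands at 90% of its change in bond order. The neighbours in the ring show a C2-N1 bond order of 1.88 and a C3-N5 bond order of 1.83, beside a C8-C3 bond order of 1.09. Where does the charge sit? The calculation gives N5 with a charge of -0.22 e at the reactant end of the path and C2 with a charge of 0.04 e. At the saddle point it gives N5 with a charge of -0.42 e at the transition state and C2 with a charge of -0.11 e. As for the course of the path, the path runs in one stage.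

How high is the climb? For the energies, the level is ωB97M-V/def2-TZVP//B3LYP-D3(BJ)/def2-SVP in the gas phase and the energies are given in electronic energy, unless something else is named; a barrier is counted from the minimum at the reactant end of the path. The calculation gives a barrier of 71.9 kcal/mol in electronic energy above the minimum at the reactant end of the path at ωB97M-V/def2-TZVP//B3LYP-D3(BJ)/def2-SVP in the gas phase. How much does the answer depend on the functional? The calculation says that on this one geometry the barrier in electronic energy above the minimum at the reactant end of the path in the gas phase comes to 67.3 kcal/mol at B3LYP-D3(BJ)/def2-SVP, 73.0 kcal/mol at M06-2X/def2-TZVP and 71.9 kcal/mol at ωB97M-V/def2-TZVP. The other end of the path is reached with a reaction energy of 70.2 kcal/mol in electronic energy between the minima at the two ends of the path at ωB97M-V/def2-TZVP//B3LYP-D3(BJ)/def2-SVP in the gas phase.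

Now the guesses, one at a time. On the height: the blind forecast of 70.0 kcal/mol for the barrier in electronic energy above the minimum at the reactant end of the path at ωB97M-V/def2-TZVP//B3LYP-D3(BJ)/def2-SVP in the gas phase came out 1.9 kcal/mol too low, which counts as a hit. On the place of the saddle point along the path: the blind forecast that the transition state would be late holds: the saddle point is late. On the breaking bond: the blind forecast of 2.10 Å for N5-C2 at the transition state came out 0.51 Å too short.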